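`[H]/N=[C:3](/C)[CH2:4][C:1](C#N)=[O:5]`

Two bonds carry this rearrangement: C3-O5 forms and C3-C4 breaks. Around them, C1-C4 rises to a double bond and C1-O5 drops to a single bond. In the reactant `[H]/N=[C:3](/C)[CH2:4][C:1](C#N)=[O:5]`, the methylene carbon C4 links the imine carbon C3 to the carbonyl carbon C1, which also bears the cyano group. In the product `[H]/N=[C:3](/C)[O:5][C:1](C#N)=[CH2:4]`, the oxygen O5 has taken the linking position between C3 and C1, and C4 has become a terminal methylene end. The imine carbon thus passes from carbon to oxygen across the acyl unit, with its methyl group and its nitrogen untouched as drawn. At the saddle point the reacting atoms C1, C3, C4 and O5 form a ring of four atoms.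

The saddle point and the minima on both sides of it were optimised at B3LYP-D3(BJ)/def2-SVP in the gas phase. Every other level discussed below enters as a single point on those structures. What this case can show is therefore limited and specific. How far does the barrier of this one step differ when the same structures are evaluated at another level? What does the dispersion term contribute? How high is the barrier at each level? A convention is needed at this point: barriers are counted from the minimum at the reactant end of the path; unless something else is named they are given in electronic energy, in the gas phase, at B3LYP-D3(BJ)/def2-SVP.

The dispersion correction is taken up at the start, being the one change that leaves the basis set alone: at B3LYP-D3(BJ)/def2-SVP, in electronic energy, the D3(BJ) dispersion term moves the barrier, counted from the minimum at the reactant end of the path, by 0.7 kcal/mol, which counts as about the same. Next come the two levels with the triple-zeta basis set. For one of them, going from B3LYP-D3(BJ)/def2-SVP to M06-2X/def2-TZVP//B3LYP-D3(BJ)/def2-SVP, in electronic energy in the gas phase, raises the barrier, counted from the minimum at the reactant end of the path, by 4.5 kcal/mol. For the other, going from B3LYP-D3(BJ)/def2-SVP to ωB97M-V/def2-TZVP//B3LYP-D3(BJ)/def2-SVP, in electronic energy in the gas phase, raises the barrier, counted from the minimum at the reactant end of the path, by 4.4 kcal/mol.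

With the shifts stated, the barriers themselves can be set out in the same sequence of levels, and they apply to this saddle point alone: on the geometries optimised at B3LYP-D3(BJ)/def2-SVP, the saddle point's and those of the minima on both sides, the barrier in electronic energy above the minimum at the reactant end of the path in the gas phase comes to 59.0 kcal/mol at B3LYP-D3(BJ)/def2-SVP, 59.7 kcal/mol at B3LYP/def2-SVP, 63.5 kcal/mol at M06-2X/def2-TZVP and 63.4 kcal/mol at ωB97M-V/def2-TZVP.

The reaction energies form a separate matter, counted between the two minima that the path connects. The geometry's own level yields a 7.3 kcal/mol reaction energy in electronic energy between the minima at the two ends of the path at B3LYP-D3(BJ)/def2-SVP in the gas phase. Omitting the dispersion term leaves a 7.2 kcal/mol reaction energy in electronic energy between the minima at the two ends of the path at B3LYP/def2-SVP//B3LYP-D3(BJ)/def2-SVP in the gas phase. The single points on the same minima then provide a 5.8 kcal/mol reaction energy in electronic energy between the minima at the two ends of the path at M06-2X/def2-TZVP//B3LYP-D3(BJ)/def2-SVP in the gas phase. The remaining evaluation returns an 8.3 kcal/mol reaction energy in electronic energy between the minima at the two ends of the path at ωB97M-V/def2-TZVP//B3LYP-D3(BJ)/def2-SVP in the gas phase.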